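In `CC(=O)O[c:8]1nc[cH:9][n:7][n:6]1.COC(=O)C[C:4]#[CH:3]>>COC(=O)C[c:4]1[cH:9]cn[c:8](OC(C)=O)[cH:3]1.[N:7]#[N:6]`, the bonds that have to be made are C8-C3 and C9-C4, and those that have to be broken are C8-N6 and N7-C9.

As drawn, from left to right, this step is a Diels-Alder reaction of a triazine or pyridazine with an alkyne in which dinitrogen leaves in the same kinetic step.

From the saddle point the path followed at this level leads down to the aromatic ring and dinitrogen and passes the bicyclic adduct's geometry without stopping at a minimum.

What does the ring partner look like? The triazine `CC(=O)O[c:8]1nc[cH:9][n:7][n:6]1` has a six-membered ring of three nitrogen atoms and three carbon atoms. N6 and N7 are neighbours, with N6 bonded to C8 and N7 bonded to C9. C8 carries an acetoxy group through its oxygen, and its other ring neighbour is the unlabelled nitrogen. C9 carries a hydrogen, and an unlabelled ring carbon links it to that nitrogen.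

What does the alkyne bring? In `[CH:3]#[C:4]CC(=O)OC`, C3 and C4 are the two ends of the triple bond. C3 is the terminal carbon and carries a hydrogen. C4 carries a methylene group, which is joined to a methyl ester group.

Which ends are paired? The labels pair C8, with its acetoxy group, with the hydrogen-bearing C3, and the hydrogen-bearing C9 with C4, the carbon that carries the methylene group.

Which atoms leave the ring? N6 and N7 leave as dinitrogen, `N#N`, joined by a triple bond.

What is new in the product? `COC(=O)C[c:4]1[cH:9]cn[c:8](OC(C)=O)[cH:3]1` is a pyridine with a new six-membered ring, in which C3 and C4, their triple bond now an aromatic bond, link C8 to C9 and the unlabelled nitrogen is the one ring nitrogen. C8 bears the acetoxy group, C4 the methylene group, and C3 and C9 a hydrogen each.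

In the steps of this class two molecules meet at the saddle point; either barrier is a height above the separated molecules; energies, harmonic frequencies and geometries are from B3LYP-D3(BJ)/def2-SVP, gas phase.

The energy that vibrations keep at absolute zero, the zero-point energy, differs between starting point and saddle point: that difference is added to the electronic barrier.

This step's barrier: 17.8 kcal/mol in electronic energy, 19.0 kcal/mol with zero-point energy; the correction is +1.2 kcal/mol.

296 steps counted for the class: a median correction of +0.8 kcal/mol, four in five between +0.5 kcal/mol and +1.1 kcal/mol; this step's correction lies over that range.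

Once 0.8 kcal/mol was added, the electronic barrier came within the margin, 0.3 kcal/mol, of the barrier with zero-point energy in at least four of five counted steps; estimate a further step likewise.

For this step the sum is 18.6 kcal/mol, the computed barrier 19.0 kcal/mol: a gap of 0.4 kcal/mol, outside the margin.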